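Two molecules meet in this step, and the reacting atoms can be placed from the drawings alone. In `COc1cc[n:1]cc1` the reacting atom N1 is the nitrogen of a six-membered ring, and a methoxy group stands on the ring carbon opposite it. In `C1CC1[CH2:2][Cl:3]` the reacting atom C2 is a methylene carbon that bears Cl3 on one side and a three-membered carbon ring on the other. The step as a whole reads `COc1cc[n:1]cc1.C1CC1[CH2:2][Cl:3]>>COc1cc[n+:1]([CH2:2]C2CC2)cc1.[Cl-:3]`. The bond N1-C2 forms and the bond C2-Cl3 breaks. Two neutral molecules thus give a cation, with its formal positive charge on N1, and a chloride anion. The step drawn here, read from left to right, is a Menshutkin-type alkylation of an azine at nitrogen by an alkyl halide.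

From the structures alone, the forecaster expected a single concerted backside substitution. The forecaster reasoned that the methoxy group would push electron density through the ring onto N1 and make it a better nucleophile. It thought chloride would be a moderate leaving group and expected a barrier above that of the bromide or iodide. The three-membered ring might lend a little stabilisation to partial positive charge at C2. The forecaster judged that the methoxy group would lower the barrier somewhat from the range it assumed for primary chlorides in a polar continuum. The forecaster reasoned that turning two neutral molecules into a cation and a free chloride would be strongly disfavoured without a surrounding medium and feasible in a polar continuum. It expected a downhill reaction and it thought the methoxy group would add stabilisation to the cation.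

Energies are given in electronic energy at ωB97M-V/def2-TZVP//B3LYP-D3(BJ)/ma-def2-SVP (with p functions on hydrogen) in a conductor-like polarizable continuum model of acetonitrile, unless something else is named, and a barrier is counted from the separated molecules; the geometries were optimised in that medium too. The calculation arrives at a barrier of 17.9 kcal/mol in electronic energy above the separated molecules at ωB97M-V/def2-TZVP//B3LYP-D3(BJ)/ma-def2-SVP (with p functions on hydrogen) in a conductor-like polarizable continuum model of acetonitrile. The blind forecast of 22.0 kcal/mol for the barrier in electronic energy above the separated molecules at ωB97M-V/def2-TZVP//B3LYP-D3(BJ)/ma-def2-SVP (with p functions on hydrogen) in a conductor-like polarizable continuum model of acetonitrile lies 4.1 kcal/mol over the calculated value.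

Where does the count begin? The climb to the same saddle point also comes out as a barrier of 22.1 kcal/mol in electronic energy above the complex of the two partners at ωB97M-V/def2-TZVP//B3LYP-D3(BJ)/ma-def2-SVP (with p functions on hydrogen) in a conductor-like polarizable continuum model of acetonitrile. The distance between the two zeros is available on the geometry's own level. Counted from the complex of the two partners the barrier in electronic energy at B3LYP-D3(BJ)/ma-def2-SVP (with p functions on hydrogen) in a conductor-like polarizable continuum model of acetonitrile is 5.0 kcal/mol higher than counted from the separated molecules. Keep basis-set superposition in mind: with a double-zeta basis, partners that sit close use each other's basis functions, so the complex and the saddle point both come out a few kcal/mol too low relative to the separated molecules.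

The method is the next thing to vary, on fixed structures. Keeping the structures of the saddle point and of the minima on both sides as B3LYP-D3(BJ)/ma-def2-SVP (with p functions on hydrogen) gave them, the barrier in electronic energy above the separated molecules in a conductor-like polarizable continuum model of acetonitrile is 9.8 kcal/mol at B3LYP-D3(BJ)/ma-def2-SVP (with p functions on hydrogen), 12.6 kcal/mol at B3LYP-D3(BJ)/def2-TZVP, 18.9 kcal/mol at M06-2X/def2-TZVP, 17.7 kcal/mol at ωB97X-D/def2-TZVP and 17.9 kcal/mol at ωB97M-V/def2-TZVP.

The medium comes last. Going from the gas phase to a conductor-like polarizable continuum model of dichloromethane at B3LYP-D3(BJ)/ma-def2-SVP (with p functions on hydrogen), both on the geometries optimised in a conductor-like polarizable continuum model of acetonitrile, in electronic energy, lowers the barrier, counted from the separated molecules, by 6.8 kcal/mol. In the same way, going from the gas phase to a conductor-like polarizable continuum model of acetonitrile at B3LYP-D3(BJ)/ma-def2-SVP (with p functions on hydrogen), both on the geometries optimised in a conductor-like polarizable continuum model of acetonitrile, in electronic energy, lowers the barrier, counted from the separated molecules, by 7.7 kcal/mol. For the third continuum, going from the gas phase to a conductor-like polarizable continuum model of water at B3LYP-D3(BJ)/ma-def2-SVP (with p functions on hydrogen), both on the geometries optimised in a conductor-like polarizable continuum model of acetonitrile, in electronic energy, lowers the barrier, counted from the separated molecules, by 7.9 kcal/mol.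

The step leads on to its products. The path has a reaction energy in electronic energy between the minima at the two ends of the path at ωB97M-V/def2-TZVP//B3LYP-D3(BJ)/ma-def2-SVP (with p functions on hydrogen) in a conductor-like polarizable continuum model of acetonitrile that comes to -16.9 kcal/mol. The same two minima show a reaction energy in electronic energy between the minima at the two ends of the path at B3LYP-D3(BJ)/ma-def2-SVP (with p functions on hydrogen) in a conductor-like polarizable continuum model of acetonitrile that comes to -24.4 kcal/mol. The two sides have a reaction energy in electronic energy between the separate, relaxed molecules of the two sides at ωB97M-V/def2-TZVP//B3LYP-D3(BJ)/ma-def2-SVP (with p functions on hydrogen) in a conductor-like polarizable continuum model of acetonitrile that comes to -14.7 kcal/mol. The blind forecast of -8.0 kcal/mol for the reaction energy in electronic energy between the separate, relaxed molecules of the two sides at ωB97M-V/def2-TZVP//B3LYP-D3(BJ)/ma-def2-SVP (with p functions on hydrogen) in a conductor-like polarizable continuum model of acetonitrile lies 6.7 kcal/mol over the calculated value.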